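The bonds to make and break come straight off the drawing: `CC(=O)[C:1]#[N+:9][O-:8].C[C:2]#[C:5]C1CCC1>>CC(=O)[c:1]1[n:9][o:8][c:2](C)[c:5]1C1CCC1`. As drawn, from left to right, this step is a 1,3-dipolar cycloaddition of a nitrile oxide to an alkyne.

The left side holds two molecules. One is acetyl nitrile oxide, with an acetyl group on C1, a triple bond C1-N9, a formal plus charge on N9 and a formal minus charge on O8. The other is an alkyne with the triple bond C5-C2, a methyl group on C2 and a cyclobutyl ring on C5. The right side holds one molecule, an isoxazole. Two bonds form, and the alkyne's two different ends are paired one way in the drawing: C1-C5 joins the carbon end of the nitrile oxide to the alkyne carbon with the cyclobutyl ring, and O8-C2 joins its oxygen end to the alkyne carbon with the methyl group. These two new bonds close a five-membered ring of C1, N9, O8, C2 and C5. No bond is drawn as gone altogether: C1-N9 and C5-C2 are triple on the left and, with the ring written in alternating bonds, double on the right. The product carries neither formal charge.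

Everything here is at B3LYP-D3(BJ)/def2-SVP in the gas phase, the geometries and harmonic frequencies too; both reaction energies are differences between the separate, relaxed molecules of the two sides, product side less reactant side; in this class two molecules become one; 298.15 K, every species an ideal gas at 1 atm. The correction of this step is +20.0 kcal/mol: its reaction energy is -84.0 kcal/mol in electronic energy and -64.0 kcal/mol in free energy. Two molecules end as one, so free motion has turned into vibration: the entropy term alone comes to +16.8 kcal/mol; the rest of the correction, +3.2 kcal/mol, is zero-point energy and thermal enthalpy. Leaving the class aside and counting all 22,021 computed steps in which two molecules become one, none larger than 28 non-hydrogen atoms, the middle one of the corrections is +18.1 kcal/mol; four in five stay between +16.1 kcal/mol and +19.7 kcal/mol; where no class is known, add 18.1 kcal/mol to the electronic reaction energy and keep a margin of 2.0 kcal/mol. That margin comes from the classes counted, most of them cycloadditions, and does not hold for every class: many steps that join two molecules add only about 15 kcal/mol. Set apart as this class, 231 counted steps show a median correction of +18.6 kcal/mol, with +17.1 kcal/mol to +20.4 kcal/mol for four in five; this step lies inside that range. The finer rule puts the reaction energy in free energy of a further step of the class at its electronic reaction energy plus 18.6 kcal/mol, margin 1.8 kcal/mol, that range's farthest reach from its median; what the margin covers is the correction's spread, not the error of a reaction energy. Worked on this step, the rule by the count of molecules gives -65.9 kcal/mol; computed: -64.0 kcal/mol; 1.9 kcal/mol apart, inside the count's margin of 2.0 kcal/mol. By the class's median, -84.0 kcal/mol plus 18.6 kcal/mol, the estimate for this step is -65.4 kcal/mol: a gap of 1.4 kcal/mol to the computed -64.0 kcal/mol, inside the class's margin of 1.8 kcal/mol; here the class's rule comes nearer.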